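The 3-methoxyphenyl member is drawn as `COc1cccc([C@@H:4]2[CH:7]=[CH:6][CH2:8][S@:3](=O)[O:2]2)c1>>COc1cccc(/[CH:4]=[CH:7]/[CH:6]=[CH2:8])c1.O=[S:3]=[O:2]`, and the 3-nitrophenyl member as `O=[N+]([O-])c1cccc([C@H:4]2[CH:7]=[CH:6][CH2:8][S@@:3](=O)[O:2]2)c1>>O=[N+]([O-])c1cccc(/[CH:4]=[CH:7]/[CH:6]=[CH2:8])c1.O=[S:3]=[O:2]`. As drawn, from left to right, either reaction is a retro-hetero-Diels-Alder loss of sulfur dioxide from a sultine to a diene.

The single change between the two structures lies in the aryl group on C4: the 3-methoxyphenyl member bears a methoxy group at a meta position of that benzene ring, and the 3-nitrophenyl member bears a nitro group at the same position. Each reactant is a six-membered sultine, its ring running through C4, C7, C6, C8, S3 and O2 and back to C4. S3 is bonded to C8 and O2 and carries an exocyclic oxygen, which has no label. C7 and C6 share the carbon-carbon double bond of the ring, C8 is a methylene, and C4 bears one hydrogen and the aryl group. Two bonds break in both members, C8-S3 and C4-O2, and the ring opens at these two places. C6-C7 drops to a single bond, while C7-C4 and C8-C6 each rise to a double bond. O2-S3 rises to a double bond. C4, which carries the aryl group, is an atom at which a bond breaks. The aryl carbon bonded to C4 stands next to it, and the methoxy or nitro group stands further off, meta to that carbon. Each reaction gives sulfur dioxide, which holds S3, O2 and the exocyclic oxygen, and an open-chain diene with double bonds at C7-C4 and C8-C6, drawn trans at C7-C4, with a terminal methylene at C8 and the aryl group on C4.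

Two barriers that lie 1.0 kcal/mol or less apart count as too close to call; either member's barrier starts from the reactant at its lowest located minimum; the numbers compared are barriers at B3LYP-D3(BJ)/def2-SVP in the gas phase; no structure is optimised anew for the other kind of energy: geometries and harmonic frequencies are those of B3LYP-D3(BJ)/def2-SVP; the zero-point-corrected energy is the electronic energy plus the zero-point energy of the harmonic vibrations. For the 3-methoxyphenyl member the barrier in electronic energy is 16.1 kcal/mol, for the 3-nitrophenyl member it is 17.2 kcal/mol; between the two lies a gap of 1.1 kcal/mol, the 3-methoxyphenyl member being the lower. In the zero-point-corrected energy, the 3-methoxyphenyl member has a barrier of 14.6 kcal/mol and the 3-nitrophenyl member one of 15.6 kcal/mol; with 1.0 kcal/mol between the two, the barriers are too close to call. From electronic energy to the zero-point-corrected energy the 3-methoxyphenyl member's barrier moves by -1.5 kcal/mol and the 3-nitrophenyl member's by -1.6 kcal/mol; with its sign, as the 3-nitrophenyl member's barrier less the 3-methoxyphenyl member's, the gap reads +1.1 kcal/mol and then +1.0 kcal/mol: a move of 0.1 kcal/mol. With 289 pairs of 249 reactions of this class counted, a single barrier moves by a median of 1.7 kcal/mol, the gap of a pair by a median of 0.1 kcal/mol, signs left aside; eight of ten gaps stay within 0.2 kcal/mol; where the gap is called in electronic energy, in 148 pairs, the order holds in the zero-point-corrected energy in 146, turns in none and is too close to call in 2; this pair is among those counted. Where a further pair of the class comes in, the gap in electronic energy stands for the gap in the zero-point-corrected energy, give or take 0.2 kcal/mol in eight cases of ten; a single barrier is another matter: its median move, 1.7 kcal/mol, is at least twice the gap's, 0.1 kcal/mol; the 0.2 kcal/mol comes from the spread of the gaps' moves and says nothing of the error of the harmonic treatment. This pair's gap moves by 0.1 kcal/mol, within the allowance of 0.2 kcal/mol; the 3-methoxyphenyl member has the lower barrier in electronic energy; in the zero-point-corrected energy the two are too close to call.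

How often such an estimate holds was counted on some computed cases of the class; for further cases it may hold less often.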